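`C[C:8](=[O:2])[O:3][C@@H:4](C(F)(F)F)[CH2:7]C#N`

A: The bonds change in a ring of six reacting atoms at the saddle point, H7, O2, C8, O3, C4 and C7, and the step as drawn is `C[C:8](=[O:2])[O:3][C@@H:4](C(F)(F)F)[CH2:7]C#N>>C[C:8]([OH:2])=[O:3].N#C/[CH:7]=[CH:4]/C(F)(F)F`.

B: Walk me round those atoms on the left side.

A: C4 carries the trifluoromethyl group and the ester oxygen O3. Next to it, C7 carries the cyano group and H7. C8 joins O3 to the carbonyl oxygen O2 and also bears a methyl group.

B: And what must change to reach the right side?

A: H7-O2 forms, while H7-C7 and C4-O3 break. C7-C4 rises to a double bond, O3-C8 rises to a double bond, and C8-O2 drops to a single bond. The left side is one molecule; the right side is two, the acid and the alkene that keeps both the cyano and the trifluoromethyl groups.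

A: As drawn, from left to right, this step is an ester pyrolysis (syn elimination of an acid from a carboxylic or carbonic ester).

B: Where do the structures come from?

A: The saddle point and the minima on both sides were optimised at B3LYP-D3(BJ)/def2-SVP, and every other level is a single point on those structures.

B: Then two things are open. How high does the saddle point stand above the reactant, and how far does that number differ from level to level?

A: For the convention, energies are given in electronic energy at B3LYP-D3(BJ)/def2-SVP in the gas phase and a barrier is counted from the reactant at its lowest located minimum, unless something else is named. On its own structures, the saddle point has a 43.0 kcal/mol barrier in electronic energy above the reactant at its lowest located minimum at B3LYP-D3(BJ)/def2-SVP in the gas phase.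

B: Same functional, other basis set?

A: That single point gives a 43.4 kcal/mol barrier in electronic energy above the reactant at its lowest located minimum at B3LYP-D3(BJ)/def2-TZVP//B3LYP-D3(BJ)/def2-SVP in the gas phase.

B: A second functional now, in two basis sets.

A: The calculation has a 47.8 kcal/mol barrier in electronic energy above the reactant at its lowest located minimum at M06-2X/6-311+G(d,p)//B3LYP-D3(BJ)/def2-SVP in the gas phase. The other basis set comes with a 47.8 kcal/mol barrier in electronic energy above the reactant at its lowest located minimum at M06-2X/def2-TZVP//B3LYP-D3(BJ)/def2-SVP in the gas phase.

B: And a third functional?

A: There the saddle point carries a 43.4 kcal/mol barrier in electronic energy above the reactant at its lowest located minimum at PBE0-D3(BJ)/def2-TZVP//B3LYP-D3(BJ)/def2-SVP in the gas phase.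

B: Now the two sides as separate molecules. What lies between them?

A: The starting point is a reaction energy of 20.0 kcal/mol in electronic energy between the separate, relaxed molecules of the two sides at B3LYP-D3(BJ)/def2-SVP in the gas phase. Next comes a reaction energy of 14.2 kcal/mol in electronic energy between the separate, relaxed molecules of the two sides at B3LYP-D3(BJ)/def2-TZVP//B3LYP-D3(BJ)/def2-SVP in the gas phase. The second functional brings a reaction energy of 19.1 kcal/mol in electronic energy between the separate, relaxed molecules of the two sides at M06-2X/6-311+G(d,p)//B3LYP-D3(BJ)/def2-SVP in the gas phase, and its other basis set brings a reaction energy of 18.6 kcal/mol in electronic energy between the separate, relaxed molecules of the two sides at M06-2X/def2-TZVP//B3LYP-D3(BJ)/def2-SVP in the gas phase. The third functional brings a reaction energy of 18.6 kcal/mol in electronic energy between the separate, relaxed molecules of the two sides at PBE0-D3(BJ)/def2-TZVP//B3LYP-D3(BJ)/def2-SVP in the gas phase.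

B: Back to the barrier. Set each single point against the level of the geometry, in the same order. What is the shift for the other basis set with the same functional?

A: In electronic energy in the gas phase, the change from B3LYP-D3(BJ)/def2-SVP to B3LYP-D3(BJ)/def2-TZVP//B3LYP-D3(BJ)/def2-SVP moves the barrier, counted from the reactant at its lowest located minimum, by 0.4 kcal/mol: the two values count as about the same.

B: And for the second functional, in its two basis sets?

A: In electronic energy in the gas phase, the change from B3LYP-D3(BJ)/def2-SVP to M06-2X/6-311+G(d,p)//B3LYP-D3(BJ)/def2-SVP raises the barrier, counted from the reactant at its lowest located minimum, by 4.8 kcal/mol. For the other basis set, in electronic energy in the gas phase, the change from B3LYP-D3(BJ)/def2-SVP to M06-2X/def2-TZVP//B3LYP-D3(BJ)/def2-SVP raises the barrier, counted from the reactant at its lowest located minimum, by 4.8 kcal/mol.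

B: That leaves the third functional.

A: In electronic energy in the gas phase, the change from B3LYP-D3(BJ)/def2-SVP to PBE0-D3(BJ)/def2-TZVP//B3LYP-D3(BJ)/def2-SVP moves the barrier, counted from the reactant at its lowest located minimum, by 0.4 kcal/mol: the two values count as about the same.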